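`CC(C)[C:7]#[N+:9][C-:8](C)[CH:4]=[C:2](C)[CH3:1]>>CC(C)/[CH:7]=[N:9]/[C:8](C)=[CH:4]\[C:2](C)=[CH2:1]`

`C[C:2]([CH3:1])=[CH:4][C-:8](C)[N+:9]#[C:7]C#N>>C[C:2](=[CH2:1])/[CH:4]=[C:8](C)\[N:9]=[CH:7]\C#N`

Read from left to right, both reactions drawn here are of one class: each is a [1,6] shift of hydrogen from a methyl group, cis to the dipole on the far carbon of the vinyl group, to the nitrile carbon of a C-vinyl nitrile ylide, giving a 2-azatriene.

The two structures differ in one place: the isopropyl member carries an isopropyl group on C7, and the cyano member carries a cyano group on that same atom. The rest of the two drawings is identical. Each reactant is an open chain running through C7, N9, C8, C4, C2 and C1. C7 is triply bonded to N9, which bears the formal plus charge. C8, next to N9, bears the formal minus charge and a methyl group. C8 is joined to C4, a vinyl carbon with one hydrogen, and C4 is double-bonded to C2. C2 holds two methyl groups, and one of them, C1, is the carbon that gives up H1. In both members the bond H1-C7 forms and the bond H1-C1 breaks. C1-C2 rises to a double bond, C4-C8 rises to a double bond, and C2-C4 drops to a single bond. The changed group stands directly on C7, the atom that receives H1, and it stays there in the product. Each product is a neutral open-chain azatriene: C7 holds the former H1 and the changed group and is double-bonded to N9, N9 is singly bonded to C8, and C1 is a terminal methylene.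

The numbers compared are electronic energies in the gas phase; which barrier is the lower is said only for gaps over 1.0 kcal/mol; both members' barriers are counted from the reactant at its lowest located minimum; the geometries come from B3LYP-D3(BJ)/def2-SVP for both levels. For the isopropyl member the barrier at B3LYP-D3(BJ)/def2-SVP is 10.8 kcal/mol, for the cyano member it is 13.2 kcal/mol; the isopropyl member's is the lower by 2.4 kcal/mol. At B3LYP-D3(BJ)/def2-TZVP one finds a barrier of 12.0 kcal/mol for the isopropyl member and of 14.4 kcal/mol for the cyano member: the isopropyl member has the lower barrier, by 2.4 kcal/mol. Set against B3LYP-D3(BJ)/def2-SVP, B3LYP-D3(BJ)/def2-TZVP moves the isopropyl member's barrier by +1.2 kcal/mol and the cyano member's by +1.2 kcal/mol; the gap, the cyano member's barrier less the isopropyl member's, stays at +2.4 kcal/mol: unchanged to the tenth. With 123 pairs of 113 reactions of this class counted, the sizes of the moves have these medians: 1.3 kcal/mol for a barrier, 0.3 kcal/mol for a gap; for eight of ten gaps the move is 0.6 kcal/mol or less; of the 40 pairs with a called gap at B3LYP-D3(BJ)/def2-SVP the order is the same at B3LYP-D3(BJ)/def2-TZVP for 31, the other way round for none and too close to call for 9; the class's count takes in this pair too. With a further pair of the class in view, the gap at B3LYP-D3(BJ)/def2-TZVP is estimated as the gap at B3LYP-D3(BJ)/def2-SVP, plus or minus 0.6 kcal/mol in eight cases of ten; against a gap's 0.3 kcal/mol, a barrier's own median move is 1.3 kcal/mol: twice as much or more; what is counted is what the change of level does to a pair's gap, not the error of either level. Here the gap moves by 0.0 kcal/mol, which is within the allowance of 0.6 kcal/mol; the order of the two holds, with the isopropyl member the lower at B3LYP-D3(BJ)/def2-SVP as at B3LYP-D3(BJ)/def2-TZVP.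

How often such an estimate holds was counted on some computed cases of the class; for further cases it may hold less often.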